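`C[CH2:3][OH:7].Clc1ccccc1[CH:2]=[O:5]>>C[CH:3]=[O:7].Clc1ccccc1[CH2:2][OH:5]`

`C[CH2:3][OH:7].N#Cc1cccc([CH:2]=[O:5])c1>>C[CH:3]=[O:7].N#Cc1cccc([CH2:2][OH:5])c1`

Each of the two reactions drawn here, read from left to right, is an uncatalysed transfer of two hydrogens from an alcohol to a carbonyl group.

What stays the same in both reactions is the alcohol, ethanol, and the part of it that reacts: C3 carries H3 and is bonded to O7, and O7 carries H7. The partner in each reaction is an aromatic aldehyde, a benzene ring bonded to the carbonyl carbon C2, with O5 double-bonded to C2. The bond changes are shared as well. H3-C2 forms and H7-O5 forms. H3-C3 breaks and O7-H7 breaks. C3-O7 rises to a double bond and C2-O5 drops to a single bond. The one group changed is the substituted ring on C2, an atom that gains a bond. In the 2-chlorophenyl member that ring carries a chlorine on the ring carbon next to the one bonded to C2. In the 3-cyanophenyl member it carries a cyano group on the ring carbon two places round from the one bonded to C2. Both reactions give acetaldehyde, with C3 and O7 as its carbonyl group. The other product is a benzyl alcohol: C2 is now a methylene carbon holding the former H3, and O5 holds the former H7, with the ring of each member unchanged.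

All barriers here come from one level, B3LYP-D3(BJ)/def2-SVP, in the gas phase; a barrier means, for both members, the height above the separated molecules; which barrier is the lower is said only for gaps over 1.0 kcal/mol; one set of geometries, from B3LYP-D3(BJ)/def2-SVP, serves both kinds of energy, and the harmonic frequencies come from there too; the zero-point-corrected energy is the electronic energy plus the zero-point energy of the harmonic vibrations.

For the 2-chlorophenyl member the barrier in electronic energy is 17.8 kcal/mol, for the 3-cyanophenyl member it is 19.9 kcal/mol; between the two lies a gap of 2.1 kcal/mol, the 2-chlorophenyl member being the lower.

In the zero-point-corrected energy the barrier is 14.7 kcal/mol for the 2-chlorophenyl member and 16.8 kcal/mol for the 3-cyanophenyl member: the 2-chlorophenyl member has the lower barrier, by 2.1 kcal/mol.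

The 2-chlorophenyl member's barrier moves by -3.1 kcal/mol from electronic energy to the zero-point-corrected energy, the 3-cyanophenyl member's by -3.1 kcal/mol; the gap, the 3-cyanophenyl member's barrier less the 2-chlorophenyl member's, stays at +2.1 kcal/mol: unchanged to the tenth.

With 250 pairs of 226 reactions of this class counted, the same change of the kind of energy moves a barrier by 2.5 kcal/mol in the median and a pair's gap by 0.2 kcal/mol, sizes without sign; eight of ten gaps move by 0.3 kcal/mol or less; of the 136 pairs whose gap is called in electronic energy, the order in the zero-point-corrected energy is the same in 118, the reverse in none and too close to call in 18; this pair is one of those counted.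

As for a further pair of this class, the gap in the zero-point-corrected energy is usually found within 0.3 kcal/mol of the gap in electronic energy; a single barrier is another matter: its median move, 2.5 kcal/mol, is at least twice the gap's, 0.2 kcal/mol; how true the harmonic treatment is lies outside these numbers.

Worked on this pair: a move of 0.0 kcal/mol, within the allowance of 0.3 kcal/mol; the order of the two holds, with the 2-chlorophenyl member the lower in electronic energy as in the zero-point-corrected energy.

How often such an estimate holds was counted on some computed cases of the class; for further cases it may hold less often.

Outside that comparison, on the same geometries, the more reliable ωB97M-V/def2-TZVP gives electronic barriers of 25.8 kcal/mol for the 2-chlorophenyl member and 28.1 kcal/mol for the 3-cyanophenyl member.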